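Two fused pyridine rings form the core of molecule A, `O=C(c1nc([N:4](C)[CH2:6][CH2:2][N:7]([C:3](=[O:1])C)[CH3:5])c2cccnc2c1O)NCc1ccc(cc1)F`. One of these rings holds a hydroxyl group, a carboxamide whose nitrogen leads through a methylene to a fluorophenyl ring, and the methylated amine nitrogen N4, from which an ethylene chain of C6 and C2 runs to the amide nitrogen N7. A pyrimidine ring bearing an amino group is fused to a lactam ring in molecule B, `[cH:15]1[c:14]([CH2:10][N:13]([CH3:11])[C:12]([CH3:9])=[O:8])cc(c(c1)-c1ccc(N2C(=O)c3c(N)ncnc3OCC2)cc1)Cl`; the lactam ring also contains an ether oxygen and an ethylene unit. Its lactam nitrogen bears a benzene ring, joined directly to a second benzene ring that holds chlorine and, at C14, the methylene C10 leading to the amide nitrogen N13.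

The moving parts are alike in outline: each is an acetyl group on a nitrogen that also bears a methyl group and a methylene group. In the first drawing C3 carries O1, with C5 as the methyl and C2 as the methylene; in the second C12 carries O8, with C11 as the methyl and C10 as the methylene. They differ in what follows the methylene: C2 continues to the methylene C6, whereas C10 is bonded to the aromatic carbon C14.

The step, each time, is a turn about the bond from carbon to nitrogen of a tertiary amide. Each path runs from a first minimum across a transition state to a second minimum. The source of the energies and geometries is OrbMol v2 (a neural network potential). For the first drawing, the atoms move as follows. The side of O1 of molecule A is held by C2 in the first minimum and by C5 in the second minimum. The torsion O1-C3-N7-C5 of molecule A is about -175° in the first minimum, 65° in the transition structure and about 0° in the second minimum. At the transition state C2 and C5 of molecule A straddle the carbonyl plane and lean toward O1. At the transition state C3-N7 of molecule A comes to 1.44 Å; it is 1.36 Å in the first minimum and 1.37 Å in the second minimum. At the saddle point the sum of the three bond angles at N7 of molecule A comes to about 335°; it is 359° in the first minimum and 360° in the second minimum. At the saddle point C3-O1 of molecule A comes to 1.21 Å; it is 1.23 Å in the first minimum and 1.22 Å in the second minimum. A turn about C2-C6 of molecule A comes with the motion. The torsion angle N7-C2-C6-N4 of molecule A is about 60° in the first minimum, 128° at the saddle point and about 170° in the second minimum.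

Barriers start from the starting minimum, as gas-phase electronic energy. The path crosses a saddle point 24.3 kcal/mol above the start for molecule A. Each barrier comes from one starting conformer only. The step of molecule A ends 8.1 kcal/mol above its start. That leaves 16.2 kcal/mol for the reverse step of molecule A. OrbMol v2 was built to copy ωB97M-V/def2-TZVPD.

C10 and C11 of molecule B trade places: C10 is on the side of O8 in the first minimum, C11 in the second minimum. In the first minimum the torsion O8-C12-N13-C11 of molecule B is about 175°, at the transition state 66°, in the second minimum about -5°. At the transition state both groups on N13 of molecule B lean toward O8, one on each face of the carbonyl plane. C12-N13 of molecule B is 1.36 Å in the first minimum, 1.44 Å at the saddle and 1.37 Å in the second minimum. The angle sum at N13 of molecule B is 360° in the first minimum, about 340° in the transition state and 359° in the second minimum. C12-O8 of molecule B moves from 1.22 Å through 1.20 Å at the saddle point to 1.22 Å. The group joined through C10-C14 of molecule B turns as well. The dihedral angle N13-C10-C14-C15 of molecule B reads 90° in the transition structure, against about 120° in the first minimum and about 160° in the second minimum.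

This path meets an 18.4 kcal/mol barrier for molecule B. One transition state was found for each molecule, and more may exist. End minus start of molecule B is 0.4 kcal/mol, too little to call one the lower. From molecule B to molecule A the barrier goes up by 5.9 kcal/mol. The comparison pairs the ethylene-linked amide of the first drawing with the benzene-linked amide of the second. The molecules differ in more than the groups beside the axis.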